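Question: what does this step do to the atoms of its two molecules, and what does the calculation find for its two sides?

In `C[N-:9][N+:4]#[C:5]C(F)(F)F.[CH:6]#[CH:2]>>C[n:9]1[n:4][c:5](C(F)(F)F)[cH:6][cH:2]1`, a methyl group sits on N9, a trifluoromethyl group sits on C5, and C6 and C2 each carry one hydrogen. The step drawn here, read from left to right, is a 1,3-dipolar cycloaddition of a nitrile imine to an alkyne. The left side holds two molecules. The nitrile imine `C[N-:9][N+:4]#[C:5]C(F)(F)F` is an open chain of three atoms, N9, N4 and C5, with a formal negative charge on N9, a formal positive charge on N4 and a triple bond between N4 and C5. The alkyne `[CH:6]#[CH:2]` has its carbons C6 and C2 joined by a triple bond. The right side holds one molecule, `C[n:9]1[cH:2][cH:6][c:5](C(F)(F)F)[n:4]1`, a ring of five atoms in the sequence N9, N4, C5, C6, C2, with no formal charge on any atom. Two bonds form: C5-C6 joins the carbon bearing the trifluoromethyl group to one alkyne carbon, and N9-C2 joins the nitrogen bearing the methyl group to the other. No bond is drawn as lost outright. C5-N4 drops to a double bond of the ring, and C6-C2 drops to a double bond of the ring. N4 separates the two substituted ring atoms, N9 and C5.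

For both reaction energies the reactant side's energy is taken off the product side's: a difference between the separate, relaxed molecules of the two sides; throughout this class two molecules become one; geometries, harmonic frequencies and energies are all computed at B3LYP-D3(BJ)/def2-SVP in the gas phase; 298.15 K, every species an ideal gas at 1 atm. A correction of +18.5 kcal/mol leads from this step's reaction energy of -119.0 kcal/mol in electronic energy to -100.5 kcal/mol in free energy. +14.0 kcal/mol is the entropy term by itself: two freely moving molecules have become one, which trades translation and rotation for vibration; zero-point energy and thermal enthalpy make up the other +4.5 kcal/mol of the correction. For the 22,021 computed steps of whatever class in which two molecules become one, the largest with 28 non-hydrogen atoms, the correction has a median of +18.1 kcal/mol, and four in five lie between +16.1 kcal/mol and +19.7 kcal/mol; without a class to go by, the estimate is the electronic reaction energy plus 18.1 kcal/mol, give or take 2.0 kcal/mol. That margin comes from the classes counted, most of them cycloadditions, and does not hold for every class: many steps that join two molecules add only about 15 kcal/mol. +20.0 kcal/mol is the median correction of 384 counted steps of this one class; four in five of them lie from +18.5 kcal/mol to +21.5 kcal/mol; this step lies at the lower end of that range. The reaction energy in free energy of a further step of this class is estimated by its electronic reaction energy plus 20.0 kcal/mol, the margin being 1.5 kcal/mol, that range's farthest reach from its median; both margins are on the correction between the two kinds of energy, neither on the level's own error. Worked on this step, the rule by the count of molecules gives -100.9 kcal/mol; computed: -100.5 kcal/mol; 0.4 kcal/mol apart, inside the count's margin of 2.0 kcal/mol. The class's rule yields -119.0 kcal/mol plus 20.0 kcal/mol, that is -99.0 kcal/mol, and leaves 1.5 kcal/mol to the computed -100.5 kcal/mol: inside the class's margin of 1.5 kcal/mol; the nearer estimate is the coarser one.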